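Let us put the molecule on the board and read along its backbone. In `CCC[C:5]([O:9][CH2:7][CH:8]=[CH2:4])=[CH2:2]` we walk a chain of six atoms: C2 is doubly bonded to C5, C5 is bonded to O9, O9 to C7, C7 to C8, and C8 is doubly bonded to C4. A propyl chain hangs on C5 and stays out of the action. Both of the paths we want to discuss start from this one molecule and run the same reaction, `CCC[C:5]([O:9][CH2:7][CH:8]=[CH2:4])=[CH2:2]>>CCC[C:5](=[O:9])[CH2:2][CH2:4][CH:8]=[CH2:7]`.

Let us go through the changes atom by atom. C2 and C4 stand at the two ends of the chain, and C2-C4 forms. In the middle of the chain, O9-C7 breaks. C5-O9 rises to a double bond. C7-C8 rises to a double bond. C2-C5 drops to a single bond, and C8-C4 drops to a single bond. The product, `[CH2:7]=[CH:8][CH2:4][CH2:2][C:5](=[O:9])CCC`, is a ketone with O9 on C5, and C2 now links C5 to C4. C8 and C7 make up a terminal double bond.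

So the list of bonds gives us no fork at all. The fork lies in the name of each path: the reacting atoms form a ring of six atoms at the transition state, and that ring is a chair on one path and a boat on the other. Three questions go on the board. What do C2-C4 and O9-C7 look like at each saddle point? How high is each barrier? Which features of the two saddle points differ?

We take the chair path now. Its optimised structure has C2-C4 at 2.33 Å and O9-C7 at 1.89 Å at the chair transition state. To talk about progress we need a measure, and here the bond orders are of Wiberg's kind, in the IAO basis, at B3LYP-D3(BJ)/def2-SVP. With that in hand, on average the two forming and breaking bonds stand at 42% of their change in bond order at the chair transition state. The same structure has a synchronicity of 0.78 at the chair transition state. Of the two bonds, which has come further? O9-C7 is further along than C2-C4 at the chair transition state.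

Now we go back to the reactant and walk the boat path. Its saddle point has C2-C4 at 2.41 Å and O9-C7 at 1.94 Å at the boat transition state. On progress, on average the two forming and breaking bonds stand at 43% of their change in bond order. We also read off a synchronicity of 0.70 at the boat transition state. We ask the same question of the two bonds here. At the boat transition state, C2-C4 is less advanced than O9-C7. And where do the saddle points stand along their paths? The transition state is central in both paths.

Now the energies. The level is ωB97M-V/def2-TZVP//B3LYP-D3(BJ)/def2-SVP in the gas phase and the energies are given in electronic energy, unless something else is named; a barrier is counted from the reactant at its lowest located minimum. Which shape has the lower barrier? From the boat path to the chair path the barrier in electronic energy above the reactant at its lowest located minimum at ωB97M-V/def2-TZVP//B3LYP-D3(BJ)/def2-SVP in the gas phase goes down by 3.9 kcal/mol, from 36.0 kcal/mol to 32.1 kcal/mol. With that gap on the board, the chair path is favoured over the boat path, of the paths computed. We write a second pair of barriers beside these: the barrier in electronic energy above the reactant at its lowest located minimum at B3LYP-D3(BJ)/def2-SVP in the gas phase on the boat path, 30.0 kcal/mol, is higher than that on the chair path, 27.0 kcal/mol. Both paths end at the same ketone. On the product side, the reaction energy in electronic energy between the separate, relaxed molecules of the two sides at ωB97M-V/def2-TZVP//B3LYP-D3(BJ)/def2-SVP in the gas phase on the boat path, -20.3 kcal/mol, and that on the chair path, -20.3 kcal/mol, are about the same.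

Let us now set the two saddle points side by side, one question at a time. What about the bond that forms? C2-C4 at the chair transition state, 2.33 Å, is shorter than that bond at the boat transition state, 2.41 Å. And the bond that breaks? O9-C7 at the chair transition state, 1.89 Å, is shorter than that bond at the boat transition state, 1.94 Å. How much of the change in bond order has been made? The mean share of their change in bond order that the two forming and breaking bonds have made at the boat transition state, 43%, and that at the chair transition state, 42%, are about the same. How evenly do the two bonds move? The synchronicity at the chair transition state, 0.78, is larger than that at the boat transition state, 0.70.

Does the C2-C4 distance at the transition state go along with the barrier?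

In this pair the lower barrier in electronic energy above the reactant at its lowest located minimum at ωB97M-V/def2-TZVP//B3LYP-D3(BJ)/def2-SVP in the gas phase goes with the shorter C2-C4 distance at the transition state.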